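`C[N+:3](=[CH2:8])[N-:4]C(=O)c1ccccc1.C[C:6]#[CH:2]`

In the azomethine imine, the positively charged N3 carries a methyl group and is doubly bonded to the methylene carbon C8. Its neighbour N4 bears the negative charge and a benzoyl group. In propyne, the internal alkyne carbon C6 carries a methyl group and the terminal carbon C2 carries a hydrogen. The reaction as drawn is `C[N+:3](=[CH2:8])[N-:4]C(=O)c1ccccc1.C[C:6]#[CH:2]>>C[N:3]1[CH2:8][C:6](C)=[CH:2][N:4]1C(=O)c1ccccc1`. As drawn, from left to right, this step is a 1,3-dipolar cycloaddition of an azomethine imine to an alkyne. Two bonds form, C8-C6 and N4-C2. C8-N3 drops to a single bond, and C6-C2, a triple bond in propyne, is a double bond in the product. The product is a five-membered ring with the benzoyl group still on N4.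

The forecaster reasoned that the benzoyl group would spread the negative charge of N4 over the carbonyl and the phenyl ring (mistakenly for the ring, since the charge reaches the carbonyl oxygen but not the cross-conjugated phenyl). That should make N4 less nucleophilic and raise the barrier somewhat. The forecaster judged propyne an unactivated partner with only a weak methyl donor. The forecaster inferred a frontier orbital match of no great strength. For the overall energy change, the forecaster reasoned that turning a triple bond into a ring double bond plus two sigma bonds would release a great deal of energy. It expected the lost delocalization through the benzoyl group to trim that release a little.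

The height of the barrier needs a convention: unless something else is named, an energy here is an electronic energy at ωB97M-V/def2-TZVP on geometries from B3LYP-D3(BJ)/def2-SVP in the gas phase, and a barrier is counted from the separated molecules. The calculation finds a 14.6 kcal/mol barrier in electronic energy above the separated molecules at ωB97M-V/def2-TZVP//B3LYP-D3(BJ)/def2-SVP in the gas phase. The blind forecast of 19.0 kcal/mol for the barrier in electronic energy above the separated molecules at ωB97M-V/def2-TZVP//B3LYP-D3(BJ)/def2-SVP in the gas phase lies 4.4 kcal/mol over the calculated value.

The same saddle point carries other numbers when the kind of energy changes. Zero-point energy enters with a 15.8 kcal/mol barrier in electronic energy with zero-point energy above the separated molecules at ωB97M-V/def2-TZVP//B3LYP-D3(BJ)/def2-SVP in the gas phase as the result. The enthalpy of activation is the enthalpy difference between the saddle point and the starting molecules, with zero-point and thermal energy added to the electronic energy and the pressure-volume term included. That quantity appears as a 15.2 kcal/mol barrier in enthalpy above the separated molecules at ωB97M-V/def2-TZVP//B3LYP-D3(BJ)/def2-SVP in the gas phase. The next kind of energy is free energy, which comes to a 27.2 kcal/mol barrier in free energy (harmonic, 1 atm) above the separated molecules at ωB97M-V/def2-TZVP//B3LYP-D3(BJ)/def2-SVP in the gas phase. A separate treatment of the low modes gives a 27.6 kcal/mol barrier in free energy (low modes after Grimme, 1 atm) above the separated molecules at ωB97M-V/def2-TZVP//B3LYP-D3(BJ)/def2-SVP in the gas phase. The standard state is the remaining choice, and here the harmonic treatment gives a 25.4 kcal/mol barrier in free energy (harmonic, 1 M) above the separated molecules at ωB97M-V/def2-TZVP//B3LYP-D3(BJ)/def2-SVP in the gas phase. With the low modes treated apart as well, the value is a 25.7 kcal/mol barrier in free energy (low modes after Grimme, 1 M) above the separated molecules at ωB97M-V/def2-TZVP//B3LYP-D3(BJ)/def2-SVP in the gas phase.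

The level of theory is a further choice, and the geometries stay the same throughout. With the saddle point and the minima on both sides kept as optimised at B3LYP-D3(BJ)/def2-SVP, the barrier in electronic energy above the separated molecules in the gas phase comes to 10.0 kcal/mol at B3LYP-D3(BJ)/def2-SVP, 16.7 kcal/mol at B3LYP/6-31G(d), 14.4 kcal/mol at ωB97X-D/6-311+G(d,p) and 14.6 kcal/mol at ωB97M-V/def2-TZVP. Set against B3LYP-D3(BJ)/def2-SVP, B3LYP/6-31G(d)//B3LYP-D3(BJ)/def2-SVP raises the barrier, counted from the separated molecules, by 6.7 kcal/mol, both in electronic energy in the gas phase. Set against B3LYP-D3(BJ)/def2-SVP, ωB97X-D/6-311+G(d,p)//B3LYP-D3(BJ)/def2-SVP raises the barrier, counted from the separated molecules, by 4.4 kcal/mol, both in electronic energy in the gas phase.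

The step leads on to the ring. The path ends with a reaction energy in electronic energy between the minima at the two ends of the path at ωB97M-V/def2-TZVP//B3LYP-D3(BJ)/def2-SVP in the gas phase that comes to -56.2 kcal/mol. The geometry's own level yields a reaction energy in electronic energy between the minima at the two ends of the path at B3LYP-D3(BJ)/def2-SVP in the gas phase that comes to -55.4 kcal/mol. The calculation also holds a reaction energy in electronic energy between the separate, relaxed molecules of the two sides at ωB97M-V/def2-TZVP//B3LYP-D3(BJ)/def2-SVP in the gas phase that comes to -58.7 kcal/mol. The blind forecast of -46.0 kcal/mol for the reaction energy in electronic energy between the separate, relaxed molecules of the two sides at ωB97M-V/def2-TZVP//B3LYP-D3(BJ)/def2-SVP in the gas phase lies 12.7 kcal/mol over the calculated value.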